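`[BH3-:8][NH3+:9].Fc1cccc([CH:1]=[O:4])c1>>[BH2:8][NH2:9].Fc1cccc([CH2:1][OH:4])c1`

`[BH3-:8][NH3+:9].Clc1ccccc1[CH:1]=[O:4]>>[BH2:8][NH2:9].Clc1ccccc1[CH2:1][OH:4]`

One class holds both reactions shown: taken from left to right as drawn, either one is a transfer of two hydrogens from an amine borane to a carbonyl group.

Both the 3-fluorophenyl member and the 2-chlorophenyl member have the same amine borane on the left-hand side and the same boron-nitrogen compound on the right-hand side. In the amine borane, B8 bears three hydrogens and a formal negative charge, and N9 bears three hydrogens and a formal positive charge; H8 is one of those on B8, H9 one of those on N9. The second molecule on the left-hand side is an aldehyde, with C1 double-bonded to O4. On the right-hand side, B8 and N9 bear two hydrogens each and no formal charge, and the second molecule is an alcohol, with the former H8 on C1 and the former H9 on O4. The bonds new on the right-hand side are H8-C1 and H9-O4; B8-H8 and H9-N9 are gone. C1-O4 drops to a single bond. The group changed from one member to the other is the substituted phenyl group, which stands on C1, an atom whose bonds change, on both sides. In the 2-chlorophenyl member, chlorine stands on the ring carbon next to the ring carbon bonded to C1. In the 3-fluorophenyl member, fluorine stands on a ring carbon with one ring carbon between it and the ring carbon bonded to C1.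

Two reaction energies within 1.0 kcal/mol of each other are too close to call; otherwise the more negative one is named as the lower; the reaction energies compared come from the single level B3LYP-D3(BJ)/def2-SVP, for the gas phase; either member's reaction energy is a difference between the separate, relaxed molecules of the two sides: right-hand side less left-hand side; the same structures, optimised at B3LYP-D3(BJ)/def2-SVP, are used for both kinds of energy, and the harmonic frequencies come from that level; the conditions behind a free energy are an ideal gas at 1 atm for each molecule, and 298.15 K.

In electronic energy, -18.4 kcal/mol is computed as the reaction energy of the 3-fluorophenyl member, -19.8 kcal/mol as that of the 2-chlorophenyl member: the 2-chlorophenyl member is lower in reaction energy by 1.4 kcal/mol.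

In free energy the reaction energy of the 3-fluorophenyl member is -17.3 kcal/mol and that of the 2-chlorophenyl member -18.5 kcal/mol, so that the 2-chlorophenyl member lies 1.2 kcal/mol lower.

The 2-chlorophenyl member's reaction energy less the 3-fluorophenyl member's equals the energy of an exchange on paper, in which the 2-chlorophenyl member's reaction runs forwards and the 3-fluorophenyl member's backwards.

The 3-fluorophenyl member's reaction energy shifts by +1.1 kcal/mol between electronic energy and free energy; the 2-chlorophenyl member's shifts by +1.3 kcal/mol; the difference between the two changes by 0.2 kcal/mol, from -1.4 kcal/mol to -1.2 kcal/mol.

In this class, where 271 pairs of 249 reactions are counted, the median shift of a reaction energy is 2.0 kcal/mol in size, the median change of a difference 0.4 kcal/mol; eight in ten differences change by 0.8 kcal/mol or less; 198 pairs can be ranked in electronic energy, and in free energy the ranking is unchanged in 184, reversed in none and lost, as too close, in 14; this pair is part of that count.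

For a pair of the class that was not counted, the difference in free energy can be put equal to the one in electronic energy, a rule that is off by 0.8 kcal/mol or less eight times out of ten; in 184 of the 198 ranked pairs the lower member stays the same; for a single reaction energy the median shift is 2.0 kcal/mol, two times the difference's 0.4 kcal/mol or more; whether the harmonic treatment is right in itself, these counts do not say.

Held against that rule, this pair's difference changes by 0.2 kcal/mol, within the rule's 0.8 kcal/mol; the ranking is the same both times: the 2-chlorophenyl member lies lower in electronic energy and in free energy.

How often such an estimate holds was counted on some computed cases of the class; for further cases it may hold less often.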